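`C[CH2:4][NH:3][C:8](N)=O`

C8-H4 has to form, while C4-H4 and N3-C8 have to break, with C4-N3 as the fourth bond that changes, in the step drawn as `C[CH2:4][NH:3][C:8](N)=O>>[H]/[N:3]=[CH:4]\C.N[CH:8]=O`. The bonds that change in this step: a carbon-hydrogen bond forms, a carbon-hydrogen bond breaks, a carbon-nitrogen bond breaks and a carbon-nitrogen single bond becomes a double bond; the members of its class, steps that start from one molecule, drawn from two public data sets and recomputed here, share this pattern. For the class it counts which bonds change and which of them share an atom, nothing else in the molecule; no member has more than 10 non-hydrogen atoms. The reactant `C[CH2:4][NH:3][C:8](N)=O` is ethylurea, a single molecule with a urea core: the carbonyl carbon C8 bears the oxygen, an unsubstituted amino group and N3. N3 bears one hydrogen and the ethyl group, whose methylene carbon is C4. C4 bears H4, a second hydrogen and the methyl group. As drawn, C4 and N3 lie between H4 and C8. The C4-H4 bond breaks, the C8-H4 bond forms and the N3-C8 bond breaks, all in the same step. At the saddle point, C4, H4, C8 and N3 form a ring of four atoms. Two molecules result. In `[H]/[N:3]=[CH:4]\C`, ethanimine, C4-N3 is a double bond, with C4 bearing the methyl group and one hydrogen, and N3 bearing one hydrogen. In `N[CH:8]=O`, formamide, C8 bears the former H4 in place of N3, beside the oxygen and the amino group. All three species are drawn neutral, with no formal charge on any atom. Measured from the minimum at the reactant end of the path, the two barriers share one level, B3LYP-D3(BJ)/def2-SVP, which also gave geometries and harmonic frequencies; the gas counts as ideal, 1 atm, 298.15 K; in this class one molecule passes through the saddle point. A free energy of activation holds more than the electronic barrier: the changes in zero-point energy and thermal enthalpy, and the entropy change times minus the temperature. The electronic barrier of this step, 96.0 kcal/mol, becomes 92.9 kcal/mol in free energy: the correction amounts to -3.1 kcal/mol. The class is counted over 83 steps: their median correction is -3.5 kcal/mol, and four in five of them fall between -5.1 kcal/mol and -2.4 kcal/mol; the step told here lies inside that range. The rule to carry over: electronic barrier less 3.5 kcal/mol gives the barrier in free energy, within 1.6 kcal/mol for at least four in five counted steps. Here: 96.0 kcal/mol less 3.5 kcal/mol leaves 92.5 kcal/mol, against 92.9 kcal/mol computed: 0.4 kcal/mol apart, inside the margin.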